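The reactant `C=C(O)[C:7]1([CH:6]=[O:9])[N:3]=[CH:8]1` is a three-membered ring made of C7, N3 and C8, with a double bond drawn between N3 and C8. The ring carbon C7 carries two groups outside the ring: a formyl group, made of C6 and O9, and an enol group with a terminal methylene end and a hydroxyl group. C8 carries one hydrogen atom. The product `C=C(O)[c:7]1[n:3][cH:8][o:9][cH:6]1` is a five-membered ring that holds C7, N3, C8, O9 and C6, and the enol group still stands on C7. Reading one structure against the other, C7-C8 breaks and C8-O9 forms, so C8 leaves its carbon neighbour in the small ring and ends up between N3 and O9.

From the structures alone a forecaster reasoned as follows. The forecaster argued that N3 and C8 would have to swing outward as a unit while the formyl group would swing toward them. It reasoned that the arrangement in which the old ring bond gives way should still leave C8 distant from O9, so that the breaking bond would change before the forming one. The forecaster pictured an opening phase and expected closure by the formyl oxygen as a distinct second phase, with no minimum expected in between. The forecaster assigned the transition state to the opening phase and expected it to be central along the path, and it thought that the strongly favourable product would keep it from drifting toward the product end. The forecaster judged that breaking a carbon-carbon bond of a small ring with no catalyst would be costly, while it thought that the enol group on C7 might ease the cost somewhat.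

Two conventions are needed for the walk along the path. For the energies, what follows is electronic energy at B3LYP-D3(BJ)/def2-SVP in the gas phase wherever nothing else is named, with each barrier counted from the minimum at the reactant end of the path. For the bonds, by bond order is meant the Wiberg bond order in the IAO basis, by charge the IAO charge.

The place to look at the reactant end is the small ring and the gap between C8 and the formyl oxygen: at 2% of the stretch of the path in which the bonds change the electronic energy at B3LYP-D3(BJ)/def2-SVP in the gas phase is 14.3 kcal/mol above the minimum at the reactant end of the path, with C8-O9 at 2.42 Å (bond order 0.07), C7-C8 at 1.55 Å (0.86).

The next thing to ask is how high the path goes. The top of the path corresponds to a 41.2 kcal/mol barrier in electronic energy above the minimum at the reactant end of the path at B3LYP-D3(BJ)/def2-SVP in the gas phase. A single-point evaluation on the same geometries gives a 44.2 kcal/mol barrier in electronic energy above the minimum at the reactant end of the path at ωB97M-V/def2-TZVP//B3LYP-D3(BJ)/def2-SVP in the gas phase. On the height, the blind forecast of 30.0 kcal/mol for the barrier in electronic energy above the minimum at the reactant end of the path at B3LYP-D3(BJ)/def2-SVP in the gas phase was 11.2 kcal/mol too low.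

Where on the path does this top stand? The blind forecast that the transition state would be central does not hold: judged by how far the bond changes have come, the transition state is early.

Beyond the top the point of interest is the contact of C8 with O9, and what is left of the old ring bond. In the calculation, at 76% of the stretch of the path in which the bonds change the electronic energy at B3LYP-D3(BJ)/def2-SVP in the gas phase is 4.2 kcal/mol below the minimum at the reactant end of the path, with C8-O9 at 1.95 Å (bond order 0.58), C7-C8 at 2.23 Å (0.09).

Do the two bonds change one after the other? Regarding the sequence, the blind forecast that C7-C8 would change before C8-O9 along the path holds: along the path C7-C8 changes before C8-O9.

What remains is the overall form of the energy curve between the two ends. The forecast that the path would run in two stages does not hold: the path runs in one stage.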